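Which bonds must be made in `CC(C)[N:4]=[N+:8]=[N-:3].FC(F)(F)[C:1]#[N:9]>>CC(C)[n:4]1[n:8][n:3][n:9][c:1]1C(F)(F)F`, and what does the calculation give for the barrier of this step?

The step drawn here, read from left to right, is a 1,3-dipolar cycloaddition of an organic azide to a cyano group.

Two bonds have to be made, N4-C1 and N3-N9, and the drawing shows none that breaks outright. The azide `CC(C)[N:4]=[N+:8]=[N-:3]` is a chain of three nitrogens, with N8 in the middle and N4 and N3 at its ends. As drawn, a double bond joins N4 to N8 and another joins N8 to N3, N8 bears a formal positive charge and N3 a formal negative charge. An isopropyl group sits on N4. In `[N:9]#[C:1]C(F)(F)F`, C1 is triple-bonded to N9 and carries a trifluoromethyl group, and these two atoms are the whole of the cyano group. The product `CC(C)[n:4]1[n:8][n:3][n:9][c:1]1C(F)(F)F` is a tetrazole, a five-membered ring that runs N4, N8, N3, N9, C1 and bears no formal charge. C1-N9 is a triple bond in the reactant alone.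

A barrier is counted from the separated molecules; every structure stays as optimised in the gas phase; a solvent model changes the energy alone; one level serves throughout, B3LYP-D3(BJ)/def2-SVP, and the energies are electronic.

For this step a barrier of 11.1 kcal/mol in a conductor-like polarizable continuum model of acetonitrile stands beside one of 9.5 kcal/mol in the SMD (solvation model based on density) continuum model of acetonitrile, a shift of -1.6 kcal/mol with the change of model.

Looking at all 31 counted steps of this class, the median of the shifts is -1.6 kcal/mol, and -1.9 kcal/mol to -1.2 kcal/mol is the span of eight in ten; this step is one of the counted; it lies within that span.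

Should a further step of the class come up, take 1.6 kcal/mol off the value in the conductor-like model of acetonitrile, and the result estimates that step's barrier in the SMD model of acetonitrile, plus or minus 0.4 kcal/mol, the farthest that the span runs from its median; the margin tells how well the one model's barrier can stand in for the other's, nothing on either model's accuracy.

For the step at hand, 11.1 kcal/mol less 1.6 kcal/mol gives 9.5 kcal/mol, the very value computed in the SMD model of acetonitrile, to the tenth; with nothing taken off the gap would be 1.6 kcal/mol.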